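What stands on the page? `CC(=O)[C@@H]1C[C@]2(O)[C@@H]([C@H]1[OH:4])[C@H](C(C)C)CC[C@H]2C.CN(C)c1cc[n+:7]([C:5](C)=O)cc1.CC(C)[C:9](=O)[O-:6]>>CC(=O)[C@@H]1C[C@]2(O)[C@@H]([C@H]1[O:4][C:5](C)=O)[C@H](C(C)C)CC[C@H]2C.CC(C)[C:9](=O)[OH:6].CN(C)c1cc[n:7]cc1`. The forecaster had the drawings, the bonds that change, the method and what was asked, but no number. The forecaster thought of one general-base-assisted event, with a tetrahedral-like arrangement at C5 and no stable intermediate. The step is an acyl transfer from an acyl pyridinium ion to an alcohol, with a carboxylate taking the proton.

As drawn, the substrate carries H4 on O4, and C5 is bonded to N7 of the acetyl dimethylaminopyridinium. O6 of the isobutyrate bears the negative charge.

What has to be known to estimate a barrier? The forecaster expected the partners to begin as a tight ion pair in the gas phase. Strong electrostatic binding should hold the reactants down, and the carboxylate should have to shift to let the alcohol reach C5. The forecaster argued that the acyl carbon should be highly electrophilic. The forecaster mistakenly credited the dimethylamino group with making the pyridine a reasonable leaving group, when this donor in fact makes it a poorer one than plain pyridine. In the gas phase the carboxylate should be a strong base. The forecaster judged that these points would set the height of the barrier.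

What should the transition state look like? The forecaster pictured O4-C5 as well developed but long, with C5 pyramidalising. The carbonyl oxygen should take up negative charge there. A naked alkoxide should be unfavourable next to this centre, so the proton should be moving substantially towards O6 as O4 bonds. The forecaster reasoned that a strongly basic carboxylate in the gas phase should leave O4-H4 clearly stretched.

Each of these claims needs a number, and the energy comes before the geometry. The origin of the structures and energies is the neural network potential OrbMol v2. The potential was built to copy ωB97M-V/def2-TZVPD. Every electronic energy includes a correction from a small network taught on related steps at the potential's target DFT level. Gas-phase electronic energy is meant, counted from the reactant-side minimum; at the start of the path the molecules form one complex.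

How high is the step? The climb comes out as a 4.4 kcal/mol barrier, and the blind guess of 12.0 kcal/mol for the barrier lay 7.6 kcal/mol too high. The balance of the whole step is a reaction energy that comes to -19.7 kcal/mol from the first minimum to the last, with the products still together as one complex. One conformer and arrangement of the partners was followed, and a lower one is not ruled out.

What, then, has happened at C5? The bond orders are Wiberg's, by GFN2-xTB. On the side of the pyridine, the reactant has C5-N7 of length 1.47 Å at the start of the path. The optimised saddle point has a C5-N7 length of 1.52 Å at the saddle, alongside C5-N7 with a bond order of 0.84.

And the attacking oxygen? The computed structure shows O4-C5 of length 2.01 Å at the transition state, and the guess of 1.70 Å for O4-C5 lay 0.31 Å too short. Its bond strength at that geometry appears as O4-C5 with a bond order of 0.27. The product has an O4-C5 separation of 1.36 Å at the path's product end.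

Where does the proton stand? Seen from the isobutyrate, the transition state has H4-O6 of length 1.20 Å in the transition state, alongside H4-O6 with a bond order of 0.44. The carbon-oxygen bond next to it shows C9-O6 with a bond order of 1.33. The product has an H4-O6 distance of 0.98 Å at the path's end.

That leaves the bond the proton comes from. The reactant has an O4-H4 separation of 1.01 Å at the reactant end of the path. The saddle point has O4-H4 with a bond order of 0.38. Its geometry gives O4-H4 at 1.21 Å at the saddle point, and the guess of 1.20 Å for O4-H4 was 0.01 Å too short. Zero-point energy is not part of the electronic energies, while a hydrogen moves in this step. The path ends with the pyridine off the carbon, and a shallow adduct in between cannot be ruled out at the reference level.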